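`Cc1cc[c:4]([NH:5][C:9]([C@H:2]2S(=O)(=[O:7])N(c3ccc(Oc4ccnc(N)c4Cl)c(F)c3)CC[CH2:3]2)=[O:8])[cH:6]c1`

Every bond survives this step, and each atom keeps its partners throughout: the cyclic sulfonamide, the fluorinated benzene ring on its nitrogen, the ether link to the chlorinated aminopyridine and the methyl group on the far benzene ring all stay as drawn, as does the configuration at C2. The molecule is `Cc1cc[c:4]([NH:5][C:9]([C@H:2]2S(=O)(=[O:7])N(c3ccc(Oc4ccnc(N)c4Cl)c(F)c3)CC[CH2:3]2)=[O:8])[cH:6]c1`. Attention rests on the bond C9-N5. The motion is a turn around the bond from carbon to nitrogen in an N-aryl amide. On one end of that bond sits the carbonyl carbon C9, which bears O8 and is bonded to C2, a ring carbon of the cyclic sulfonamide. C2 carries the sulfur, one of whose oxygens is O7, and the ring methylene C3. On the other end sits N5, which holds H5 and C4, an aromatic carbon of the methyl-bearing benzene ring; C6 is a neighbour of C4 in that ring. The neural network potential OrbMol v2 produced both geometries and energies. The drawing settles the connections and leaves the shape open. Which of C4 and H5 faces O8 at each end of the step? How far does C9-N5 stretch on the way, and what happens to the geometry at N5? Does H5 stay beside O7? Do the groups on either end of the bond stay put? How large is the barrier, and where does the end lie relative to the start?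

C4 and H5 trade places: C4 is on the side of O8 before the turn, H5 after the turn. The torsions about the bond trace the path: the torsion O8-C9-N5-H5 moves from about 175° before the turn to 67° at the saddle and to about 0° after the turn; the torsion O8-C9-N5-C4 goes from about 15° before the turn to -68° in the transition state and to about 180° after the turn. At the saddle point C4 and H5 straddle the carbonyl plane and lean toward O8. C9-N5 passes from 1.35 Å through 1.43 Å in the transition structure to 1.36 Å, and C9-O8 is 1.22 Å before the turn, 1.20 Å in the transition state and 1.22 Å after the turn. The angle sum at N5 goes from 357° before the turn to about 345° at the transition state and to 360° after the turn. The contact H5···O7 moves from 2.0 Å through 2.8 Å in the transition state to 4.0 Å. The group joined through C4-N5 turns as well: at the saddle point the departure from flat about C4-N5 comes to about 25°; it is about 20° before the turn and about 85° after the turn. The group joined through C9-C2 turns as well: before the turn the torsion angle N5-C9-C2-C3 is about 165°, at the transition state -152°, after the turn about -135°.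

OrbMol v2 approximates ωB97M-V with def2-TZVPD. The energies belong to the same geometries. Gas-phase electronic energy is meant, counted from the starting minimum. The turn costs a barrier of 24.6 kcal/mol. The barrier rests on a single initial conformer. The end lies 8.0 kcal/mol above the start. The same saddle point carries a barrier of 16.6 kcal/mol for the way back. Just one of the two ways over the top was computed.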